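Look at the bonds you have to make in `Cl[C:6]#[N+:2][O-:5].CC(C)N(C)[C:1]#[N:3]>>CC(C)N(C)[c:1]1[o:5][n:2][c:6](Cl)[n:3]1`: C6-N3 and O5-C1 are the two that form, and no pair of atoms comes apart. The step drawn here, read from left to right, is a 1,3-dipolar cycloaddition of a nitrile oxide to a nitrile.

Read the structures with me. In the first molecule, C6 carries the chlorine and is triply bonded to N2, and N2 carries O5, with a formal plus charge on N2 and a formal minus charge on O5. In the second molecule, C1 is triply bonded to N3, and C1 carries an amino nitrogen with a methyl group and an isopropyl group. What closes? A ring of five atoms: C1, O5, N2, C6 and N3. The chlorine stays on C6, and the amino group stays on C1.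

What is open? How high is the barrier of this step? From which point do you count it? Does its value move when you change the method or the surroundings? Let us agree on terms: the level is ωB97M-V/def2-TZVP//B3LYP-D3(BJ)/def2-SVP in the gas phase and the energies are given in electronic energy, unless something else is named; a barrier is counted from the separated molecules.

How high, then? The calculation gives a 9.4 kcal/mol barrier in electronic energy above the separated molecules at ωB97M-V/def2-TZVP//B3LYP-D3(BJ)/def2-SVP in the gas phase. Now look at the other possible start of the count. The two partners also form a complex, a minimum at the reactant end of the path. From that minimum you get a 15.5 kcal/mol barrier in electronic energy above the complex of the two partners at ωB97M-V/def2-TZVP//B3LYP-D3(BJ)/def2-SVP in the gas phase. Same saddle point, another zero. How far apart do the two zeros lie at the level of the geometries? Counted from the complex of the two partners the barrier in electronic energy at B3LYP-D3(BJ)/def2-SVP in the gas phase is 7.6 kcal/mol higher than counted from the separated molecules. One caution: in a basis of this size each partner borrows the other's basis functions once the two are close, which lowers the complex and the transition state by a few kcal/mol against the separated molecules (basis-set superposition).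

Now for the method. Keep the structures and change the level: what does each one give? On the geometries optimised at B3LYP-D3(BJ)/def2-SVP, the saddle point's and those of the minima on both sides, the barrier in electronic energy above the separated molecules in the gas phase comes to 5.2 kcal/mol at B3LYP-D3(BJ)/def2-SVP, 9.8 kcal/mol at M06-2X/6-311+G(d,p), 9.0 kcal/mol at ωB97X-D/def2-SVP, 12.0 kcal/mol at ωB97X-D/def2-TZVP and 9.4 kcal/mol at ωB97M-V/def2-TZVP. How does each compare with the geometry's own level? Going from B3LYP-D3(BJ)/def2-SVP to M06-2X/6-311+G(d,p)//B3LYP-D3(BJ)/def2-SVP, in electronic energy in the gas phase, raises the barrier, counted from the separated molecules, by 4.6 kcal/mol. Next, going from B3LYP-D3(BJ)/def2-SVP to ωB97X-D/def2-SVP//B3LYP-D3(BJ)/def2-SVP, in electronic energy in the gas phase, raises the barrier, counted from the separated molecules, by 3.8 kcal/mol. The same comparison once more: going from B3LYP-D3(BJ)/def2-SVP to ωB97X-D/def2-TZVP//B3LYP-D3(BJ)/def2-SVP, in electronic energy in the gas phase, raises the barrier, counted from the separated molecules, by 6.8 kcal/mol.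

Last come the surroundings. Wrap the molecules in a continuum, and what happens to the count from the separated molecules? Take two models of one medium: going from the gas phase to a conductor-like polarizable continuum model of acetonitrile at B3LYP-D3(BJ)/def2-SVP, in electronic energy, raises the barrier, counted from the separated molecules, by 4.9 kcal/mol, and going from the gas phase to the SMD (solvation model based on density) continuum model of acetonitrile at B3LYP-D3(BJ)/def2-SVP, in electronic energy, raises the barrier, counted from the separated molecules, by 4.4 kcal/mol. Now take two models of the other medium: going from the gas phase to a conductor-like polarizable continuum model of toluene at B3LYP-D3(BJ)/def2-SVP, in electronic energy, raises the barrier, counted from the separated molecules, by 2.6 kcal/mol, and going from the gas phase to the SMD (solvation model based on density) continuum model of toluene at B3LYP-D3(BJ)/def2-SVP, in electronic energy, raises the barrier, counted from the separated molecules, by 2.6 kcal/mol.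

Where does the step lead? The path ends with a reaction energy of -70.9 kcal/mol in electronic energy between the minima at the two ends of the path at ωB97M-V/def2-TZVP//B3LYP-D3(BJ)/def2-SVP in the gas phase. It also shows a reaction energy of -64.9 kcal/mol in electronic energy between the minima at the two ends of the path at B3LYP-D3(BJ)/def2-SVP in the gas phase.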